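Good morning, everyone, and look at the board: `c1c(ccc(c1)/C=C(/C(=O)/[CH:9]=[CH:8]/c1c(cccc1Cl)Cl)C)OC.o1[cH:7][cH:4][cH:1][cH:2]1>>c1(OC)ccc(cc1)/C=C(/C(=O)[C@@H:9]1[C@H:8]([C@H:2]2[CH:1]=[CH:4][C@@H:7]1O2)c1c(cccc1Cl)Cl)C`. The forecaster thought of furan as the diene and of the alkene C9-C8 as its partner, with an oxygen-bridged adduct as the product. The forecaster was shown the structures, the bonds that change, the method and the questions, but no number. The reaction is a Diels-Alder reaction.

Now read the drawing with me. The new bonds are C8-C2 and C9-C7. C8 bears the dichlorophenyl group, C9 is bonded to the ketone carbon, and the furan oxygen bridges C2 and C7 in the product. In that product C9-C8 drops to a single bond, C2-C1 and C4-C7 drop to single bonds, and C1-C4 turns into a double bond. The alkene bearing the methoxyphenyl group keeps its drawn form on both sides.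

How high should the barrier be? With no catalyst in the gas phase, the forecaster expected furan to begin giving up its aromatic stabilisation. It reasoned that the adduct would be only modestly favoured. The forecaster thought the ketone would activate the alkene only moderately. Its acceptor power should be diluted by cross-conjugation with the electron-rich alkene on its other side. The dichlorophenyl group should add hindrance at C8, and a disubstituted alkene should react more slowly than a simple vinyl ketone. Against this, dispersion attraction between the large substrate and furan was expected to help. From all this the forecaster inferred a figure for the barrier.

What about the two new bonds? The forecaster reasoned that the ketone would make C8 the electrophilic end. Furan's C2 should therefore attack C8 first, and negative charge should develop on C9 next to the carbonyl group. The aryl group should temper this by hindering approach to C8 and by offering C8 some stabilisation. Even so, the forecaster expected C8-C2 to be the shorter bond at the transition state and C9-C7 clearly longer.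

Now open the calculation. The source of both energies and geometries is a neural network potential named OrbMol v2. The potential imitates ωB97M-V/def2-TZVPD. Energies and geometries both carry a correction from a small network trained on similar steps at the potential's target DFT level. Gas-phase electronic energy is meant, counted from the isolated molecules.

How do the two sides compare? The calculation shows a -9.9 kcal/mol reaction energy between the isolated, relaxed molecules of the two sides. And how high is the climb? This step has a barrier that comes to 21.0 kcal/mol, and the blind guess of 20.0 kcal/mol for the barrier lies 1.0 kcal/mol under the calculated value. The barrier rests on a single initial conformer.

Next, what does the saddle point look like? Charges and Wiberg bond orders are from GFN2-xTB. Look at the two partners: the substrate has taken up electron density at the saddle point, and the furan has given up electron density at the saddle point. Inside the substrate you find a bond order of 1.39 for C9-C8 in the transition state. Inside the furan ring you find a bond order of 1.30 for C2-C1, a bond order of 1.55 for C1-C4 and a bond order of 1.30 for C4-C7. The new bonds show a bond order of 0.35 for C8-C2 and a bond order of 0.38 for C9-C7.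

And the distances? For scale, you have C8-C2 of length 1.57 Å at the product end and C9-C7 measuring 1.56 Å at the path's product end. The optimised saddle point has C8-C2 of length 2.12 Å at the saddle point, and the guess of 2.08 Å for C8-C2 is 0.04 Å shorter than the calculated value. On the other side of the ring it has C9-C7 of length 2.08 Å at the saddle point, and the guess of 2.42 Å for C9-C7 is 0.34 Å longer than the calculated value. The carbonyl group on the alkene lies away from the diene (exo), and the other approach is not told here.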